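The forecaster thought at once of the two opposite charges on seeing this reaction: `CCC[C@H]1C[C@H]([N@@H+:2](CC)[C@@:5](Oc2ccccc2)(OC(C)(C)C)[O-:1])c2cc(S(N)(=O)=O)sc2S1(=O)=O.c1c[nH:3][c:8](=[O:7])cc1>>O=S1(c2sc(S(=O)(=O)N)cc2[C@H](C[C@@H]1CCC)[N:2](CC)[C@:5](OC(C)(C)C)(Oc1ccccc1)[OH:1])=O.c1c[c:8]([OH:7])[n:3]cc1`.

I read the left side for myself. N2 bears a positive charge and carries H2. O1 bears a negative charge. Both sit on C5, which also holds a phenoxy oxygen and a tert-butoxy oxygen. N2 also holds an ethyl group and a ring carbon. The second partner is the pyridone, with H3 on N3 and O7 on C8. On the right side both charges are gone. O1 carries the former H3, and the former H2 sits on O7. Four bonds change as drawn. O1-H3 and H2-O7 form. N2-H2 and N3-H3 break. The change drawn is a proton relay by way of 2-pyridone that turns a zwitterionic tetrahedral adduct into the neutral form.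

What should such a step cost? The forecaster reasoned that the charge separation would be poorly stabilised in the gas phase. It thought the alkoxide would be very basic. It thought the ammonium would be quite acidic. It reasoned that a carbon bearing three oxygens and the nearby electron-poor sulfonyl thiophene would add to that acidity. The forecaster concluded that neutralising the charges should be strongly downhill. It judged that this should survive the price of the pyridone giving up its preferred tautomer. The forecaster assumed that the two protons would only need to move within contacts lined up in advance. It expected the barrier to pay for that motion and for little else. The forecaster pictured H2 at the top of the barrier as stretched away from N2. It expected H2 to be nearer to N2 than to O7 there.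

Now I go to the calculation. The energies and coordinates rest on a neural network potential named OrbMol v2. Barriers start from the starting minimum, in gas-phase electronic energy; at the start of the path the molecules lie together as one complex.

I begin with the proton on N2. The reactant has an N2-H2 length of 1.04 Å at the reactant end of the path. The transition state shows an N2-H2 distance of 1.21 Å at the transition state. The guess of 1.18 Å for N2-H2 proved 0.03 Å too short.

Next comes H2-O7, the bond that forms on the pyridone oxygen. The product has H2-O7 at 1.00 Å in the path's last minimum. The saddle point has H2-O7 of length 1.30 Å at the saddle. The forecast of 1.38 Å for H2-O7 proved 0.08 Å too long.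

Now the other proton, H3. It sits on N3 in the reactant and on O1 in the product. The reactant has an N3-H3 length of 1.04 Å at the start of the path. At the transition state I find N3-H3 at 1.53 Å at the saddle. N3-H3 in the transition state, 1.53 Å, is longer than N2-H2, 1.21 Å. On the receiving side, the product has an O1-H3 separation of 1.00 Å at the end of the path. The saddle point gives an O1-H3 separation of 1.05 Å at the transition state. O1-H3 at the saddle point, 1.05 Å, is shorter than H2-O7, 1.30 Å.

Lengths alone leave me wanting a second measure. GFN2-xTB provided the Wiberg bond orders. Around H2 I find a bond order of 0.51 for N2-H2 in the transition structure and a bond order of 0.36 for H2-O7. Around H3 I find a bond order of 0.65 for O1-H3 and a bond order of 0.20 for N3-H3. The heavy atoms take part too. On C5 there is a bond order of 1.07 for C5-O1 and a bond order of 0.85 for N2-C5. On the pyridone there is a bond order of 1.29 for O7-C8.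

Now the energy. The calculation places a reaction energy of 1.8 kcal/mol between the path's two minima, with the products still together as one complex. At this level, and between these minima, the forecaster's guess of a strongly downhill step did not hold. How high is the climb? This step has a barrier of 7.5 kcal/mol. The blind forecast of 3.0 kcal/mol for the barrier came out 4.5 kcal/mol too low. Only one starting conformer and arrangement of the partners was followed. The potential was fitted to ωB97M-V/def2-TZVPD. To agree with DFT on like steps, the energy of the saddle point was lowered by three tenths of a kcal/mol. Zero-point energy is left out of the electronic energies, while a hydrogen moves in this step.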